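`[H]/N=[CH:4]/[C:2](=N\[H])[NH:7]CO`

Question: what does replacing the methyl group on N7 by a hydroxymethyl group do to the barrier of this fragmentation, and what differs at the two saddle points?

Read the structures as drawn. In the hydroxymethyl member the reactant is `[H]/N=[CH:4]/[C:2](=N\[H])[NH:7]CO`, and the whole step is `[H]/N=[CH:4]/[C:2](=N\[H])[NH:7]CO>>N=[C:2]=[N:7]CO.N=[CH2:4]`. In the methyl member the reactant is `[H]/N=[CH:4]/[C:2](=N\[H])[NH:7]C`. N7 is bonded to C2, to H7 and to the group that varies. C2 bears an imine nitrogen and is bonded to C4, which is itself an imine carbon. Between reactant and products N7-H7 breaks, C2-C4 breaks and C4-H7 forms. The four atoms N7, C2, C4 and H7 make up the ring of the transition state. The varied group therefore sits directly on a reacting atom, the nitrogen that gives up its hydrogen, and the oxygen of the hydroxymethyl group stands one carbon away from it. The products are `N=C=NCO` or `CN=C=N`, each beside `C=N`.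

The forecaster reasoned that the oxygen would pull electron density from N7 and make its hydrogen more acidic, which should ease the hydrogen transfer. It thought that the hydroxyl hydrogen could also reach toward the imine nitrogen on C4, and that this contact should tighten at the saddle point. The forecaster judged that the oxygen would count against the growing double-bond character at N7, but it expected this effect to be the weaker one. With the oxygen one carbon removed from N7, one would expect an advantage for the hydroxymethyl member of limited size.

Now the energies: barriers are counted from the reactant as the data set optimised it on its own; unless something else is named they are given in electronic energy, in the gas phase, at B3LYP-D3/TZVP. The energies are the RGD1 data set's own, at B3LYP-D3/TZVP; the set assigned each saddle point to its reaction with a trained classifier and reports no path followed from any of them at a DFT level; bond orders and charges are ours, at B3LYP-D3(BJ)/def2-SVP on the data set's geometries. For the pair the calculation gives that the barrier in electronic energy at B3LYP-D3/TZVP in the gas phase (above the reactant as the data set optimised it on its own) of the hydroxymethyl member lies 4.8 kcal/mol below that of the methyl member. On which member it is: the blind forecast that the hydroxymethyl member would have the lower barrier holds: the barrier in electronic energy at B3LYP-D3/TZVP in the gas phase (above the reactant as the data set optimised it on its own) for the hydroxymethyl member, 88.8 kcal/mol, is lower than that for the methyl member, 93.6 kcal/mol. On the size of the difference: the blind forecast of 1.5 kcal/mol for the gap by which the hydroxymethyl member would lie below the other, both barriers taken in electronic energy at B3LYP-D3/TZVP in the gas phase (above the reactant as the data set optimised it on its own), came out 3.3 kcal/mol too small.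

Next the two saddle points, bond by bond; the bond orders are of Wiberg's kind, in the IAO basis, at B3LYP-D3(BJ)/def2-SVP on the data set's geometries. The group stands on N7. The bond to ask about at once is N7-H7, and the calculation gives that the share of its change in bond order that N7-H7 has made at the transition state of the methyl member, 51%, is smaller than that at the transition state of the hydroxymethyl member, 63%. The same hydrogen is taken up by C4: the share of its change in bond order that C4-H7 has made at the transition state of the methyl member, 36%, is smaller than that at the transition state of the hydroxymethyl member, 44%. Within the methyl member, at the transition state of the methyl member, N7-H7 is less advanced than C2-C4, and C2-C4 is further along than C4-H7 at the transition state of the methyl member. On how evenly the bonds change, the calculation gives that the synchronicity at the transition state of the hydroxymethyl member, 0.90, is larger than that at the transition state of the methyl member, 0.84. On the average over the three bonds, the mean share of their change in bond order that the three forming and breaking bonds have made at the transition state of the methyl member, 52%, and that at the transition state of the hydroxymethyl member, 52%, are about the same, and the transition state is central in both members. On the product side, the reaction energy in electronic energy at B3LYP-D3/TZVP in the gas phase (between the molecules of the two sides, each as the data set optimised it on its own) for the hydroxymethyl member, 22.3 kcal/mol, is lower than that for the methyl member, 23.5 kcal/mol. There remains the carbon-carbon bond, where the share of its change in bond order that C2-C4 has made at the transition state of the methyl member, 68%, is larger than that at the transition state of the hydroxymethyl member, 50%. Which share of C2-C4 goes with which barrier here?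

In this pair the lower barrier in electronic energy at B3LYP-D3/TZVP in the gas phase goes with the smaller share of its change in bond order that C2-C4 has made at the transition state.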